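`CC[N+:1](=[CH2:8])[C-:2](C#N)[C:9](C(OC)OC)=[O:4]>>CC[N:1]1[CH2:8][O:4][C:9](C(OC)OC)=[C:2]1C#N`

`CC[N+:1](=[CH2:8])[C-:2](C#N)[C:9](C1CCCC1)=[O:4]>>CC[N:1]1[CH2:8][O:4][C:9](C2CCCC2)=[C:2]1C#N`

The two reactions drawn here belong to one class: read from left to right, each is a ring closure of an acyl azomethine ylide to a 4-oxazoline.

Both reactions share one open-chain frame. N1 carries an ethyl group and a formal positive charge, and it is joined by a double bond to the methylene carbon C8. N1 is also bonded to C2, which carries a cyano group and a formal negative charge. C2 is bonded to the carbonyl carbon C9, and O4 is the carbonyl oxygen. In each reaction the new bond C8-O4 forms between the methylene end and the carbonyl oxygen, and no bond breaks as drawn. In the same step, N1-C8 drops to a single bond, C9-O4 drops to a single bond and C2-C9 rises to a double bond. The one changed group stands on C9: in the dimethoxymethyl member it is a carbon bearing two methoxy groups, and in the cyclopentyl member it is a saturated five-membered carbon ring. C9 forms no new bond itself; its bonds to O4 and C2 change order, and it stands next to O4, the oxygen end of the new bond. Each product is a neutral five-membered ring. Its atoms run N1, C8, O4, C9, C2, with the cyano group on C2, the ethyl group on N1 and the changed group on C9.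

The level B3LYP-D3(BJ)/def2-SVP and the gas phase apply to every barrier here; the geometries come from B3LYP-D3(BJ)/def2-SVP for both kinds of energy, the harmonic frequencies from the same level; gaps of 1.0 kcal/mol or less are left uncalled; both members' barriers are counted from the reactant at its lowest located minimum; zero-point-corrected means that the zero-point energy of the harmonic vibrations is added to the electronic energy.

In electronic energy, the dimethoxymethyl member has a barrier of 8.3 kcal/mol and the cyclopentyl member one of 10.0 kcal/mol; the gap is 1.7 kcal/mol, and the lower barrier is the dimethoxymethyl member's.

The barriers in the zero-point-corrected energy are 8.4 kcal/mol for the dimethoxymethyl member and 10.1 kcal/mol for the cyclopentyl member; the dimethoxymethyl member's is the lower by 1.7 kcal/mol.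

From electronic energy to the zero-point-corrected energy the dimethoxymethyl member's barrier moves by +0.1 kcal/mol and the cyclopentyl member's by +0.1 kcal/mol; the gap, the cyclopentyl member's barrier less the dimethoxymethyl member's, stays at +1.7 kcal/mol: unchanged to the tenth.

Across 30 counted pairs of 33 reactions in this class, 0.2 kcal/mol is the median size of a barrier's move and 0.1 kcal/mol that of a gap's; eight of ten gaps move by 0.1 kcal/mol or less; taken over the 16 pairs whose gap is called in electronic energy: the same order in the zero-point-corrected energy in 16, the other order in none, too close to call in none; this pair is one of those counted.

With a further pair of the class in view, the gap in the zero-point-corrected energy is usually found within 0.1 kcal/mol of the gap in electronic energy; a barrier by itself moves by 0.2 kcal/mol in the median, at least twice as far as a gap (0.1 kcal/mol); these numbers are on the change of the kind of energy alone, not on how true the harmonic treatment is.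

The gap of this pair moves by 0.0 kcal/mol, which lies within the 0.1 kcal/mol that covers eight cases of ten; the dimethoxymethyl member has the lower barrier in electronic energy and in the zero-point-corrected energy alike: the order holds.

How often such an estimate holds was counted on some computed cases of the class; for further cases it may hold less often.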